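`C[C:2]1(C)[C:3](=O)[O:6][C@@H:8]1CC#N`

Two methyl groups sit on C2, and within the ring C2 is bonded to the carbonyl carbon C3 and to C8. C3 bears the carbonyl oxygen outside the ring and is joined through the ring oxygen O6 to C8. C8 bears one hydrogen and a cyanomethyl arm, a methylene group that ends in the cyano group, and it is the one stereocentre of the reactant. The step under discussion is written `C[C:2]1(C)[C:3](=O)[O:6][C@@H:8]1CC#N>>C[C:2](C)=[CH:8]CC#N.O=[C:3]=[O:6]`. The reactant `CC1(C)C(=O)O[C@@H]1CC#N` is a cyclic ester whose four-membered ring holds three carbons and one oxygen. On the other side of the arrow stand two molecules, the alkene `CC(C)=CCC#N` and carbon dioxide `O=C=O`.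

A comparison of the two sides shows where each atom goes. The carbon dioxide consists of C3, O6 and the carbonyl oxygen. C2 and C8 stay in the alkene, where C2 keeps its two methyl groups and C8 keeps its hydrogen and the cyanomethyl arm. Two bonds break, C2-C3 and C8-O6, and the ring is lost with them. C2-C8 rises to a double bond, and O6-C3 rises to a double bond. The stereocentre at C8 is gone in the alkene. The methyl groups and the cyano group are drawn alike on both sides of the arrow, and the cyano group stands one methylene group away from C8.

How high is the barrier to this fragmentation? Energies are electronic, at B3LYP-D3(BJ)/def2-SVP; the barrier is counted from the minimum at the reactant end of the path; each number in a solvent rests on single points at the gas-phase geometries and is set against the gas phase; 0.5 kcal/mol or less counts as about the same. The calculation gives the fragmentation a barrier of 40.6 kcal/mol in the gas phase. With the conductor-like model, acetonitrile lowers the barrier by 1.5 kcal/mol; toluene lowers it by 0.8 kcal/mol. With SMD, acetonitrile lowers the barrier by 1.3 kcal/mol; toluene lowers it by 0.5 kcal/mol: the second counts as about the same as in the gas phase. The conductor-like model and SMD lie within 0.5 kcal/mol of each other in the barrier, for each solvent. The charges are IAO charges. The labelled atoms are, as drawn, the four ring atoms C2, C3, O6 and C8; at them C2-C3 and C8-O6 break, while C2-C8 and O6-C3 each rise to a double bond. Signs aside, the labelled atoms bear 0.24 e more charge at the transition state than at the reactant end of the path. In every 100 steps computed alike whose labelled atoms bear over 0.10 e more charge, signs aside, at the transition state, acetonitrile in the conductor-like model lowers the barrier in 71, raises it in 9 and leaves it about the same in 20: this step belongs to the 71 with the lower barrier; in SMD acetonitrile lowers this step's barrier.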